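How far apart do the two barrier figures of this step stand, and what margin do I keep on a further step of its class?

Take the step as drawn: `C[N+:3](C)([O-:7])[CH2:5][CH:9](CC#N)CC#N>>C[N:3](C)[OH:7].N#CC[C:9](CC#N)=[CH2:5]`. In the reactant, an amine oxide, N3 carries a positive formal charge and O7, bonded to it, a negative one, and the molecule as a whole is neutral. Besides O7, N3 bears two methyl groups and the methylene carbon C5. C5 is bonded to C9, a carbon that bears the hydrogen H9 and two cyanomethyl groups, each with its cyano group one carbon away from C9. The step drawn here, read from left to right, is a Cope elimination. One molecule goes in and two come out. One bond forms and two break: H9-C9 breaks and H9-O7 forms, which hands the hydrogen on C9 to the oxygen on N3. In the same step C5-N3 breaks, which parts the nitrogen from the carbon chain, and C9-C5 rises to a double bond. One product is `C[N:3](C)[OH:7]`, a hydroxylamine: O7 now bears the former H9, and N3 carries no formal charge. The other is `[CH2:5]=[C:9](CC#N)CC#N`, with C5 as a methylene end of the new double bond to C9.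

Both barriers count from the reactant at its lowest located minimum, at B3LYP-D3(BJ)/def2-SVP, with geometries and harmonic frequencies of that level, as an ideal gas at 298.15 K and 1 atm; in this class one molecule passes through the saddle point. To the electronic barrier are added the changes in zero-point energy and thermal enthalpy and the entropy term, which is minus the temperature times the change in entropy. This step shows 18.7 kcal/mol as electronic barrier and 13.8 kcal/mol in free energy, hence a correction of -4.9 kcal/mol. The entropy term alone comes to -0.6 kcal/mol: a single molecule keeps its translation and nearly all its rotation on the way to the saddle point. Over 86 counted steps of the class: a median correction of -4.5 kcal/mol, -5.5 kcal/mol to -3.5 kcal/mol for four in five; this step's correction lies inside that range. To estimate a further step of this class, take 4.5 kcal/mol off its electronic barrier and expect to be within 1.0 kcal/mol, as for at least four in five counted steps. For this step the median correction gives 14.2 kcal/mol, the computed barrier 13.8 kcal/mol: a gap of 0.4 kcal/mol, inside the margin.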